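`C[C:3](=O)[O:2]/[C:9](C)=[CH:1]\[C:6](C)=[N:7]\c1ccncc1>>C[C:3](=O)[N:7](c1ccncc1)/[C:6](C)=[CH:1]\[C:9](C)=[O:2]`

`CC/[N:7]=[C:6](C)/[CH:1]=[C:9](/C)[O:2][C:3](C)=O>>CC[N:7](/[C:6](C)=[CH:1]\[C:9](C)=[O:2])[C:3](C)=O`

Read from left to right, both reactions drawn here are of one class: each is a 1,5-shift of an acyl group from oxygen to nitrogen.

What stays the same in the 4-pyridyl member and the ethyl member is the backbone: a chain of O2, C9, C1, C6 and N7, with one methyl group on C9, another on C6, and an acetyl group on O2. Each starting molecule is an enol acetate at one end and an imine at the other: C9 and C1 are joined by a double bond, as are C6 and N7, with a single bond between C1 and C6. C1 carries the one hydrogen of the chain. C3 is the carbonyl carbon of the acetyl group, and it keeps its methyl group and its carbonyl oxygen in the product.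

In both reactions, N7-C3 forms and O2-C3 breaks. The drawing of the chain changes as well: C6-C1 rises to a double bond, C9-O2 rises to a double bond, N7-C6 drops to a single bond and C1-C9 drops to a single bond.

The one group that differs sits directly on N7, an atom of the new bond. In the 4-pyridyl member, N7 bears a six-membered pyridine ring, attached through the ring carbon opposite the ring nitrogen. In the ethyl member, N7 bears an ethyl group.

Each product is an amide at N7, whose three neighbours are C3, C6 and the group it brought from the reactant. O2 is now the ketone oxygen on C9.

No lower barrier is named where the two lie within 1.0 kcal/mol; the level B3LYP-D3(BJ)/def2-SVP and the gas phase apply to every barrier here; the geometries come from B3LYP-D3(BJ)/def2-SVP for both kinds of energy, the harmonic frequencies from the same level; for either member a barrier is the height above the reactant at its lowest located minimum; a free energy here means 298.15 K and an ideal gas at 1 atm for every molecule.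

In electronic energy one finds a barrier of 8.5 kcal/mol for the 4-pyridyl member and of 5.4 kcal/mol for the ethyl member; the ethyl member's is the lower by 3.1 kcal/mol.

The barriers in free energy are 10.6 kcal/mol for the 4-pyridyl member and 8.2 kcal/mol for the ethyl member: the ethyl member has the lower barrier, by 2.4 kcal/mol.

The change from electronic energy to free energy moves the 4-pyridyl member's barrier by +2.1 kcal/mol and the ethyl member's by +2.8 kcal/mol: the gap (the ethyl member's barrier less the 4-pyridyl member's) goes from -3.1 kcal/mol to -2.4 kcal/mol and so moves by 0.7 kcal/mol.

Taking the counted pairs of the class together, 171 pairs of 150 reactions, the median size of a barrier's move is 2.2 kcal/mol, that of a gap's move 0.4 kcal/mol; 1.0 kcal/mol or less is the move of eight gaps in ten; of the 104 pairs whose gap is called in electronic energy, the order in free energy is the same in 93, the reverse in none and too close to call in 11; the count takes in this pair too.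

For a further pair of this class, the estimate of the gap in free energy is the gap in electronic energy, to within 1.0 kcal/mol in eight cases of ten; a barrier by itself moves by 2.2 kcal/mol in the median, at least twice as far as a gap (0.4 kcal/mol); the 1.0 kcal/mol comes from the spread of the gaps' moves and says nothing of the error of the harmonic treatment.

This pair's gap moves by 0.7 kcal/mol, within the allowance of 1.0 kcal/mol; and the order stands: the lower barrier is the ethyl member's in electronic energy and in free energy.

How often such an estimate holds was counted on some computed cases of the class; for further cases it may hold less often.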